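How far does the barrier of this step differ from level to level: `O=c1o[cH:4][cH:6][cH:2][cH:5]1.CCC[CH:9]=[CH2:3]>>CCC[C@H:9]1[C@H:4]2OC(=O)[C@H:5]([CH:2]=[CH:6]2)[CH2:3]1`?

Start with what has to happen to the bonds. C5-C3 forms, C4-C9 forms, and no bond breaks outright. C3-C9 drops to a single bond, C5-C2 drops to a single bond, C6-C4 drops to a single bond, and C2-C6 rises to a double bond. C4, C6, C2, C5, C3 and C9 then make a six-membered carbon ring, bridged between C4 and C5 by the ring oxygen and the carbonyl carbon of the pyrone, and the propyl chain stays on C9. As drawn, from left to right, this step is a Diels-Alder reaction of a 2-pyrone with an alkene.

For the energies, a calculation has to come in. The saddle point and the minima on both sides were optimised at B3LYP-D3(BJ)/def2-SVP, and each further level in this answer is a single point on those same geometries. Two questions are open. What does going to each further level do to the barrier? And what barrier stands at each level?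

Read every energy as electronic energy at B3LYP-D3(BJ)/def2-SVP in the gas phase unless the sentence names something else, and every barrier as measured from the separated molecules.

Take the shifts first, one level at a time. For the first single point, going from B3LYP-D3(BJ)/def2-SVP to B3LYP/6-31G(d)//B3LYP-D3(BJ)/def2-SVP, in electronic energy in the gas phase, raises the barrier, counted from the separated molecules, by 9.0 kcal/mol. For the second, which keeps the basis set and changes the functional, going from B3LYP-D3(BJ)/def2-SVP to ωB97X-D/def2-SVP//B3LYP-D3(BJ)/def2-SVP, in electronic energy in the gas phase, raises the barrier, counted from the separated molecules, by 3.0 kcal/mol. For the third, which keeps that functional and changes the basis set, going from B3LYP-D3(BJ)/def2-SVP to ωB97X-D/def2-TZVP//B3LYP-D3(BJ)/def2-SVP, in electronic energy in the gas phase, raises the barrier, counted from the separated molecules, by 6.4 kcal/mol.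

Now the barriers themselves, in the same order of levels. The calculation begins from a barrier of 17.1 kcal/mol above the separated molecules, in electronic energy at B3LYP-D3(BJ)/def2-SVP in the gas phase. The first single point yields a barrier of 26.1 kcal/mol above the separated molecules, in electronic energy at B3LYP/6-31G(d)//B3LYP-D3(BJ)/def2-SVP in the gas phase. The second comes out with a barrier of 20.1 kcal/mol above the separated molecules, in electronic energy at ωB97X-D/def2-SVP//B3LYP-D3(BJ)/def2-SVP in the gas phase. The third has a barrier of 23.5 kcal/mol above the separated molecules, in electronic energy at ωB97X-D/def2-TZVP//B3LYP-D3(BJ)/def2-SVP in the gas phase.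

The remaining matter is the two ends of the step, the separated molecules on each side of the arrow. There the calculation has a reaction energy of -26.3 kcal/mol between the separate, relaxed molecules of the two sides, in electronic energy at B3LYP-D3(BJ)/def2-SVP in the gas phase. The first single point yields a reaction energy of -18.5 kcal/mol between the separate, relaxed molecules of the two sides, in electronic energy at B3LYP/6-31G(d)//B3LYP-D3(BJ)/def2-SVP in the gas phase. The second comes out with a reaction energy of -34.2 kcal/mol between the separate, relaxed molecules of the two sides, in electronic energy at ωB97X-D/def2-SVP//B3LYP-D3(BJ)/def2-SVP in the gas phase. The third has a reaction energy of -28.3 kcal/mol between the separate, relaxed molecules of the two sides, in electronic energy at ωB97X-D/def2-TZVP//B3LYP-D3(BJ)/def2-SVP in the gas phase.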